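In the step `CN(C)C(=O)[c:8]1[c:1]([O:2][CH2:4][CH:7]=[CH2:11])[cH:6]c[cH:3][cH:12]1>>CN(C)C(=O)[C@:8]1([CH2:11][CH:7]=[CH2:4])[C:1](=[O:2])[CH:6]=C[CH:3]=[CH:12]1`, the reacting atoms belong to a six-membered carbon ring and an allyl chain on oxygen. C1 carries the ether oxygen O2, and its ring neighbour C8 carries the dimethylamide group; from O2 the chain runs through C4 and C7 to the terminal C11. In the product, C8 has four carbon neighbours: C1, C12, the amide carbon and C11. So C8-C11 forms and O2-C4 breaks. Around these two bonds, C1-O2 rises to a double bond, C8-C1 drops to a single bond, C4-C7 rises to a double bond and C7-C11 drops to a single bond. Within the ring, C3-C12 rises to a double bond, while C12-C8 and C1-C6 drop to single bonds.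

The step drawn here, read from left to right, is a Claisen-type [3,3]-sigmatropic rearrangement of an allyl vinyl or allyl aryl ether, sulfide or amine.

The saddle point and the minima on both sides were optimised at B3LYP-D3(BJ)/def2-SVP, and at this saddle point six of the reacting atoms form a ring with a chair shape. The levels B3LYP/6-31G(d) and M06-2X/6-31G(d) are single points on those geometries. How high is the barrier at each of the three levels? What reaction energy belongs to each? And how far does each single-point barrier stand from the barrier at the level of the geometry?

Here the level is B3LYP-D3(BJ)/def2-SVP in the gas phase, energies are told in electronic energy and a barrier is measured from the reactant at its lowest located minimum, save where something else is named. For the climb to the saddle point, the calculation gives a barrier that comes to 32.5 kcal/mol above the reactant at its lowest located minimum, in electronic energy at B3LYP-D3(BJ)/def2-SVP in the gas phase. The first single-point level yields a barrier that comes to 35.4 kcal/mol above the reactant at its lowest located minimum, in electronic energy at B3LYP/6-31G(d)//B3LYP-D3(BJ)/def2-SVP in the gas phase. The second single-point level yields a barrier that comes to 39.1 kcal/mol above the reactant at its lowest located minimum, in electronic energy at M06-2X/6-31G(d)//B3LYP-D3(BJ)/def2-SVP in the gas phase.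

Now the two ends of the step. The optimised structures have a reaction energy of 12.4 kcal/mol between the reactant and the product, each at its lowest located minimum, in electronic energy at B3LYP-D3(BJ)/def2-SVP in the gas phase. The first set of single points yields a reaction energy of 15.1 kcal/mol between the reactant and the product, each at its lowest located minimum, in electronic energy at B3LYP/6-31G(d)//B3LYP-D3(BJ)/def2-SVP in the gas phase. The second set of single points yields a reaction energy of 12.2 kcal/mol between the reactant and the product, each at its lowest located minimum, in electronic energy at M06-2X/6-31G(d)//B3LYP-D3(BJ)/def2-SVP in the gas phase.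

The barriers can now be set against the level of the geometry. From B3LYP-D3(BJ)/def2-SVP to B3LYP/6-31G(d)//B3LYP-D3(BJ)/def2-SVP the barrier, counted from the reactant at its lowest located minimum, rises by 2.9 kcal/mol; both barriers are in electronic energy in the gas phase. For the second single-point level, from B3LYP-D3(BJ)/def2-SVP to M06-2X/6-31G(d)//B3LYP-D3(BJ)/def2-SVP the barrier, counted from the reactant at its lowest located minimum, rises by 6.6 kcal/mol; both barriers are in electronic energy in the gas phase.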